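`C[C:3](=[C:4]=N)[CH:9]=[O:6]`

Four atoms carry every change in this step, and at the saddle point the reacting atoms C3, C4, C9 and O6 form a ring of four. What has to happen inside it? Read the starting molecule `C[C:3](=[C:4]=N)[CH:9]=[O:6]`. C3 holds a methyl group, a double bond to C4 and the aldehyde carbon C9, and C4 is doubly bonded to nitrogen as well. In the product `[H]/N=[C:4]1/[CH:9]2[O:6][C:3]12C` two bonds are new. C9-C4 forms, and C3-O6 forms in the same step. C3-C4 drops to a single bond, and C9-O6 drops to a single bond too. The nitrogen keeps its double bond to C4 and its hydrogen.

The saddle point and the minima on both sides of it were optimised at B3LYP-D3(BJ)/def2-SVP, and the other levels are single points on those structures. A sceptic has to settle the convention ahead of any figure, and it is this: unless something else is named, an energy here is an electronic energy at B3LYP-D3(BJ)/def2-SVP in the gas phase, and a barrier is counted from the minimum at the reactant end of the path.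

How high is the barrier, and what does each level make of it? Here with the saddle point and the minima on both sides kept as optimised at B3LYP-D3(BJ)/def2-SVP, the barrier in electronic energy above the minimum at the reactant end of the path in the gas phase comes to 87.1 kcal/mol at B3LYP-D3(BJ)/def2-SVP, 86.8 kcal/mol at B3LYP/def2-SVP and 86.7 kcal/mol at M06-2X/def2-TZVP.

What does the step cost from end to end? At the level of the geometries the calculation finds a 63.6 kcal/mol reaction energy in electronic energy between the minima at the two ends of the path at B3LYP-D3(BJ)/def2-SVP in the gas phase. The single points give a 63.0 kcal/mol reaction energy in electronic energy between the minima at the two ends of the path at B3LYP/def2-SVP//B3LYP-D3(BJ)/def2-SVP in the gas phase. Then comes a 55.1 kcal/mol reaction energy in electronic energy between the minima at the two ends of the path at M06-2X/def2-TZVP//B3LYP-D3(BJ)/def2-SVP in the gas phase.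

What does the dispersion term do to the barrier? In the computed energies, at B3LYP-D3(BJ)/def2-SVP, in electronic energy, the D3(BJ) dispersion term moves the barrier, counted from the minimum at the reactant end of the path, by 0.3 kcal/mol, which counts as about the same. And what does the change of level do? The last answer is that in electronic energy in the gas phase, the change from B3LYP-D3(BJ)/def2-SVP to M06-2X/def2-TZVP//B3LYP-D3(BJ)/def2-SVP moves the barrier, counted from the minimum at the reactant end of the path, by 0.4 kcal/mol, which counts as about the same.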